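We start with the bonds on the board: `[Rh+2:2]<-1<-2<-3<-4(<-[n:6]5c(-n6nc(cc6C)C)[nH]c(cc5-c5ccnc[cH:4]5)=O)([O:3]C(C)=[O:5])<-[cH]5[cH-]4[cH]3[cH]2[cH]15>>[Rh+2:2]<-1<-2<-3<-4<-5([c:4]6c(ccnc6)-c6cc([nH]c([n:6]56)-n5c(C)cc(n5)C)=O)(<-[cH]5[cH-]4[cH]1[cH]2[cH]53)<-[O:3]=C([OH:5])C`. In the drawing Rh2-C4 and H4-O5 form while C4-H4 breaks. As drawn, the step is a metalation of an aromatic carbon by rhodium, with the proton passed to a bound carboxylate. Reading the labels, the metal is Rh2, the carboxylate is the acetate held through O3 with O5 off the metal, and the aromatic carbon C4 belongs to a pyridine ring. The origin of coordinates and energies is OrbMol v2, a neural network potential. Now we take stock of the metal. The ligands on Rh2 at the start include cyclopentadienyl and acetate. All five carbons of the cyclopentadienyl ring hold on to Rh2, and N6 sits there as well, a ring nitrogen of a pyrimidinone. The carbons on either side of N6 carry a pyrazole with its methyl groups and the pyridine ring that holds C4. When Rh2-C4 forms, a five-membered ring appears, running through Rh2, N6 and the carbons that link N6 to C4. On the far side of the step the acetate has become acetic acid, still on Rh2 through O3, with the former H4 now on O5.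

The drawing leaves us some questions. How near is C4 to the metal at the outset? Where does H4 stand at the saddle point, nearer carbon or nearer oxygen? Does H4 travel in line? Does the rest of the metal's grip move much? And what does the whole thing cost?

We walk the three points in order. At the start C4 touches Rh2, although the drawing gives no bond. Rh2-C4 goes from 2.49 Å before the step to 2.20 Å at the transition state and to 2.01 Å after the step. C4-H4 is 1.08 Å before the step and 1.26 Å at the saddle, and H4-O5 is 1.40 Å in the transition structure and 0.98 Å after the step. The angle C4-H4-O5 is 171° in the transition structure, and the angle O3-Rh2-C4 is 94° at the saddle. Rh2-O3 runs from 2.02 Å before the step to 2.06 Å at the saddle point and to 2.14 Å after the step, while before the step Rh2-N6 is 2.17 Å, at the saddle point 2.16 Å, after the step 2.13 Å. The angle N6-Rh2-C4 passes from 76° at the saddle to 79° after the step.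

We turn now to the energies. OrbMol v2 aims to copy ωB97M-V/def2-TZVPD; a small network trained at that level on like steps corrected the electronic energies. The electronic energies contain no zero-point energy, while a hydrogen moves in this step. Gas-phase electronic energy is meant, counted from the starting minimum. On that scale the step asks for a climb of 7.1 kcal/mol to the saddle point. One initial conformer underlies the barrier. The step ends 17.1 kcal/mol below its start. Two caveats stay on the board beside these figures. The complex is a cation with one charge, computed without a counterion. Opening the carboxylate chelate comes before this step and is not in the barrier. This is one step of the cycle, from a complex treated as already formed.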